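Which bonds change when this nitrile ylide combines with this unsaturated ester, and how large is the barrier of the step?

The groups at the reacting atoms can be read off the reaction as drawn: `[CH:6]#[N+:4][CH2-:2].COC(=O)[CH:5]=[C:9](C)C>>COC(=O)[C@@H:5]1[CH2:2][N:4]=[CH:6][C:9]1(C)C`. As drawn, from left to right, this step is a 1,3-dipolar cycloaddition of a nitrile ylide to an alkene.

The ylide is a chain of three heavy atoms, and it carries no substituent beyond its hydrogens. At one end stands C6, which bears one hydrogen and is joined to N4 by a triple bond. N4 is the middle atom; it has a formal positive charge and a single bond to C2. C2 is the other end, a methylene end with two hydrogens and a formal negative charge.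

The alkene has its double bond between C5 and C9. C5 bears one hydrogen and the methyl ester group, whose carbonyl carbon is bonded directly to C5. C9 bears two methyl groups and no hydrogen. The ester group and the two methyl groups take no part in the bond changes as drawn.

Two bonds form between the molecules. C2-C5 forms and joins the methylene end of the ylide to the carbon that bears the ester group. C6-C9 forms and joins the other end of the ylide to the carbon that bears the two methyl groups. C9-C5 drops to a single bond.

The new ring has five members: C2, N4, C6, C9 and C5. No formal charge remains. N4 and C6 now share a double bond, C9 has four carbon neighbours, and C5, with its ester group and its hydrogen, is drawn as a stereocentre.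

B3LYP-D3(BJ)/def2-SVP for energies, geometries and harmonic frequencies alike, ideal gases at 298.15 K and 1 atm each; in this class two molecules meet at the saddle point, and barriers count from the separated molecules. From electronic to Gibbs free energy a barrier adds three changes: zero-point energy, thermal enthalpy, and entropy times minus the temperature. A correction of +13.5 kcal/mol leads from 2.7 kcal/mol in electronic energy to 16.2 kcal/mol in free energy. The entropy term alone comes to +12.8 kcal/mol: at the saddle point two molecules move as one unit, and free motion has turned into vibration. Four in five of 104 counted reactions of the class show a correction from +12.6 kcal/mol to +13.8 kcal/mol, median +13.2 kcal/mol; here it lies inside that range. Adding 13.2 kcal/mol to the electronic barrier of each of these reactions gave the one in free energy to within 0.6 kcal/mol in at least four cases in five: the margin to keep. Here: 15.9 kcal/mol by the sum, 16.2 kcal/mol by the calculation: 0.3 kcal/mol apart, inside the margin.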